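`O=[S:1]1(=O)[CH2:6][CH:9]=[CH:7][C:3](c2cccnc2)=[CH:2][CH2:5]1`

Bonds to keep track of: C6-S1 and C5-S1, in `O=[S:1]1(=O)[CH2:6][CH:9]=[CH:7][C:3](c2cccnc2)=[CH:2][CH2:5]1>>O=[S:1]=O.c1cncc(/[C:3](=[CH:7]/[CH:9]=[CH2:6])[CH:2]=[CH2:5])c1`. As drawn, from left to right, this step is a cheletropic loss of sulfur dioxide from a 2,7-dihydrothiepine 1,1-dioxide to a hexa-1,3,5-triene whose middle double bond is cis along the chain. Both of those bonds break, and no bond forms between atoms that were apart. The reactant `O=[S:1]1(=O)[CH2:6][CH:9]=[CH:7][C:3](c2cccnc2)=[CH:2][CH2:5]1` is a seven-membered ring of S1 and six carbons, read around as S1, C6, C9, C7, C3, C2, C5. S1 carries two oxygens, each drawn double, and its carbon neighbours are C6 and C5. Those two are the methylene carbons, with two hydrogens each. C9 and C7 are joined by a double bond, as are C3 and C2, and C9, C7 and C2 have one hydrogen apiece. C3 has none: its third partner is a pyridine ring, attached through a ring carbon with one carbon between it and the nitrogen. The two ends differ as drawn: C5 is two bonds from C3, C6 is three. On the product side, S1 leaves with its two oxygens as `O=S=O`, and the carbon skeleton opens to the chain `[CH2:6]=[CH:9]/[CH:7]=[C:3](\[CH:2]=[CH2:5])c1cccnc1`, with C5 and C6 as its ends. C6-C9 rises to a double bond, C7-C3 rises to a double bond, and C2-C5 rises to a double bond. C9-C7 drops to a single bond, and C3-C2 drops to a single bond. Every structure stays as optimised in the gas phase; a solvent model changes the energy alone; barriers are told in electronic energy, at B3LYP-D3(BJ)/def2-SVP; every barrier is taken from the reactant at its lowest located minimum. This step's barrier stands at 20.1 kcal/mol in the gas phase and at 20.8 kcal/mol in a conductor-like polarizable continuum model of toluene, a shift of +0.7 kcal/mol with the change of medium. Across the 137 steps counted in this class, the barrier shifts by a median of +0.6 kcal/mol, in eight of ten steps by +0.1 kcal/mol to +0.8 kcal/mol; this step, itself counted, lies within that span. Should a further step of the class come up, add 0.6 kcal/mol to the value in the gas phase, and the result estimates that step's barrier in the conductor-like model of toluene, plus or minus 0.5 kcal/mol (so far does the span reach from its median); the margin takes up the spread of the shift: how near a continuum model comes to a real solvent is another matter; with 0.5 kcal/mol of margin on 0.6 kcal/mol, eight cases of ten share the sign of the shift, while its size runs from +0.1 kcal/mol to +0.8 kcal/mol. Worked through for this step, 20.1 kcal/mol plus 0.6 kcal/mol equals 20.7 kcal/mol; computed in the conductor-like model of toluene, the barrier is 20.8 kcal/mol, so that 0.1 kcal/mol lies between the two, inside the margin; without the 0.6 kcal/mol of the rule the gap is 0.7 kcal/mol. On the same geometries the more reliable ωB97M-V/def2-TZVP gives this step a gas-phase barrier of 37.2 kcal/mol.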